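`C[C:4](c1csc(NC(=O)[C@H]2CNCCN2)n1)=[O:3].[RuH:1]<-1<-2<-3<-4<-5<-6(<-[cH]7[cH]5[c]1([cH]2[cH]3[c]47C(C)C)C)[N](S(=O)(=O)C)CC[NH2:5]6`

Around Ru1 I find a carbon ring held side-on, two nitrogens, and H1. One of those nitrogens is N5, and it carries H5. Here is the step: `C[C:4](c1csc(NC(=O)[C@H]2CNCCN2)n1)=[O:3].[RuH:1]<-1<-2<-3<-4<-5<-6(<-[cH]7[cH]5[c]1([cH]2[cH]3[c]47C(C)C)C)[N](S(=O)(=O)C)CC[NH2:5]6>>C[C@@H:4](c1csc(NC(=O)[C@H]2CNCCN2)n1)[OH:3].[Ru:1]1<-2<-3<-4<-5<-6([N](CC[NH:5]1)S(=O)(=O)C)<-[c]1([cH]6[cH]2[c]5(C)[cH]3[cH]14)C(C)C`

In the starting complex Ru1 holds cymene and a mesylated ethylenediamine. The partner is a ketone. C4 carries O3, a methyl group and a thiazole ring, and that ring bears an amide leading to a piperazine. H1 sits on Ru1, H5 sits on N5, and the two targets are C4 and O3. As drawn, the step is a transfer of two hydrogens, one from ruthenium and one from nitrogen, to a carbonyl group. By the drawing, C4-H1 and O3-H5 form while Ru1-H1 and N5-H5 break. The neural network potential OrbMol v2 supplied both geometries and energies.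

The drawing leaves me with several questions. Do the partners stay together at both ends? How far has each hydrogen travelled at the top? Do both hydrogens move in one stretch, or does H1 go first and leave a stop along the way? On which side of C4 does H1 arrive? What does the step cost, and where does it end?

I begin with the ends. The end drawing holds a secondary alcohol on the thiazole, and Ru1 has given up H1. At the start and at the end the two molecules form a single complex. No bond lengths are given for the start and the end, as too few were checked.

Next I take the moving hydrogens in turn, starting with H1. C4-H1 measures 1.22 Å at the top, and at the top Ru1-H1 comes to 1.94 Å. Now H5. At the top O3-H5 is 1.32 Å, and N5-H5 is 1.17 Å at the top. At the saddle point the hydride lies nearer to carbon than to the metal but still bridges both, and the proton is on the move. I check the line of each transfer. The angle Ru1-H1-C4 is 151° at the top, and the angle N5-H5-O3 is 168° at the top. Then I check the two bonds that survive the step. O3-C4 stands at 1.33 Å at the top, and at the top Ru1-N5 reads 2.09 Å. The aromatic ring on C4 points away from the ring ligand of Ru1, and the opposite arrangement was not computed. A stop on the way, at an ion pair in which only the hydride has moved, is not ruled out by this method, and it would mean a second saddle point.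

Now I turn to the cost. OrbMol v2 imitates ωB97M-V/def2-TZVPD; a small network trained at that level on similar steps corrected the electronic energies. I keep the two directions apart in my notes. Barriers count from the starting minimum, as gas-phase electronic energy. I write down a barrier of 16.7 kcal/mol. Only one starting arrangement and conformer of the partners was followed. Beside it I note a barrier that comes to 11.4 kcal/mol for the way back. The step ends 5.3 kcal/mol above its start. Electronic energies include no zero-point energy, while a hydrogen moves in this step.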